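How high is the barrier of the step `C[C:3](C)=[S+:4][O-:7].C[C:9]#[C:5]c1ccc(Br)cc1>>C[C:3]1(C)[S:4][O:7][C:5](c2ccc(Br)cc2)=[C:9]1C`, and how far does that number differ from level to level?

At the saddle point the reacting atoms form a ring of five atoms: C3, S4, O7, C5 and C9. In the sulfine, C3 carries two methyl groups and is double-bonded to S4, and S4 carries O7, with the formal positive charge on sulfur and the formal negative charge on oxygen. In the alkyne, C9 bears a methyl group and C5 bears the para-bromophenyl group. Two bonds form: C3-C9 and O7-C5. C3-S4 drops to a single bond, and C9-C5, drawn triple in the alkyne, is drawn double in the product. The step drawn here, read from left to right, is a 1,3-dipolar cycloaddition of a sulfine (a thiocarbonyl oxide) to an alkyne.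

The saddle point and the minima on both sides were optimised at B3LYP-D3(BJ)/def2-SVP, and every other level in this answer is a single point on those structures. What barrier does each level give, what reaction energy does each give, and what is the shift of each barrier against the geometry's own level? The level is B3LYP-D3(BJ)/def2-SVP in the gas phase and the energies are given in electronic energy, unless something else is named; a barrier is counted from the complex of the two partners.

For the climb to the saddle point, the calculation gives a 26.1 kcal/mol barrier in electronic energy above the complex of the two partners at B3LYP-D3(BJ)/def2-SVP in the gas phase. A single point on the saddle point and both minima then yields a 25.4 kcal/mol barrier in electronic energy above the complex of the two partners at PBE0-D3(BJ)/def2-SVP//B3LYP-D3(BJ)/def2-SVP in the gas phase. Next comes a 28.0 kcal/mol barrier in electronic energy above the complex of the two partners at M06-2X/6-31G(d)//B3LYP-D3(BJ)/def2-SVP in the gas phase.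

How far apart in energy do the two ends of the path lie, from the complex of sulfine and alkyne to the product `CC1=C(c2ccc(Br)cc2)OSC1(C)C`? The optimised minima give a -44.6 kcal/mol reaction energy in electronic energy between the minima at the two ends of the path at B3LYP-D3(BJ)/def2-SVP in the gas phase. The first single point on them yields a -52.2 kcal/mol reaction energy in electronic energy between the minima at the two ends of the path at PBE0-D3(BJ)/def2-SVP//B3LYP-D3(BJ)/def2-SVP in the gas phase. The second brings a -52.2 kcal/mol reaction energy in electronic energy between the minima at the two ends of the path at M06-2X/6-31G(d)//B3LYP-D3(BJ)/def2-SVP in the gas phase.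

What remains is the shift of each barrier, in the same order of levels. Going from B3LYP-D3(BJ)/def2-SVP to PBE0-D3(BJ)/def2-SVP//B3LYP-D3(BJ)/def2-SVP, in electronic energy in the gas phase, moves the barrier, counted from the complex of the two partners, by 0.8 kcal/mol, which counts as about the same. Then, going from B3LYP-D3(BJ)/def2-SVP to M06-2X/6-31G(d)//B3LYP-D3(BJ)/def2-SVP, in electronic energy in the gas phase, raises the barrier, counted from the complex of the two partners, by 1.9 kcal/mol. Outside that comparison, ωB97M-V/def2-TZVP, which benchmarks usually find more accurate, gives this step a barrier of 32.7 kcal/mol and a reaction energy of -38.5 kcal/mol on the same geometries.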